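`C=[N:4][CH2:3]C.N[CH:1]=[O:7]`

You have N4-C1 and C3-O7 to make and C3-N4 to break in this step: `C=[N:4][CH2:3]C.N[CH:1]=[O:7]>>C=[N:4][CH:1](N)[O:7][CH2:3]C`. Its class: steps of two public data sets, computed anew, in which bonds between the same elements form, break and change their order in the same pattern.

What are the two molecules you start from? On one side stands `C=[N:4][CH2:3]C`, an imine. Its nitrogen, N4, carries a double bond to an unlabelled methylene carbon and a single bond to C3. C3 is the methylene carbon of an ethyl group, so it bears two hydrogens and a methyl group as well as N4. On the other side stands `N[CH:1]=[O:7]`, which is formamide. Its carbon, C1, bears one hydrogen and an amino group and is double-bonded to O7.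

Which atoms have to meet? N4 has to reach C1, and O7 has to reach C3, while C3 lets go of N4. What does that do to the double bond of the formamide? C1-O7 drops to a single bond. Now take the four reacting atoms in order around the path: N4, C1, O7, C3. At the saddle point they form a ring of four atoms.

And what is new in the product, `C=[N:4][CH:1](N)[O:7][CH2:3]C`? It has two new bonds, N4-C1 and C3-O7. C1 now bears its hydrogen, its amino group, O7 and N4, all by single bonds. O7 bears C1 and the ethyl group, and N4 bears C1 and still has its double bond to the methylene carbon. The methyl group on C3 and the amino group on C1 are drawn the same on both sides.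

Geometries from B3LYP-D3(BJ)/def2-SVP; on them electronic energies in the gas phase, barriers from the separated molecules. Between M06-2X/def2-TZVP and ωB97M-V/def2-TZVP this step's barrier moves by -1.8 kcal/mol: from 78.6 kcal/mol to 76.8 kcal/mol. The class's own record, 121 steps computed alike: a median move of -1.0 kcal/mol, eight of ten from -2.4 kcal/mol to -0.1 kcal/mol: this step lies inside that span. For a next step of this class computed alike: add the class's median to the barrier at M06-2X/def2-TZVP and allow for 1.4 kcal/mol: in eight of ten or more of these steps the sum lay that near the barrier at ωB97M-V/def2-TZVP. On this step itself 78.6 kcal/mol with the median added gives 77.6 kcal/mol, 0.8 kcal/mol from the 76.8 kcal/mol at ωB97M-V/def2-TZVP: within that allowance; taken as it is, the barrier at M06-2X/def2-TZVP misses that at ωB97M-V/def2-TZVP by 1.8 kcal/mol; this step is one of the 121 steps counted.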